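Let us put the step on the board: `c1ccc(/[CH:4]=[CH:1]/[O:5][CH2:8][C:7]#[CH:2])nc1>>c1ccc([C@@H:4]([CH:2]=[C:7]=[CH2:8])[CH:1]=[O:5])nc1`.

The first thing the forecaster thought was that the six atoms from C4 round to C2 would act in one pericyclic event with no intermediate between the two ends. We can trace that ring in the drawing with a finger. C4 carries the pyridine ring and a double bond to C1. C1 is joined to O5, O5 to C8, C8 to C7, and C7 has a triple bond to C2. On the right-hand side C4 holds the pyridine ring, C1 and C2, while C1 and O5 make an aldehyde and C2, C7 and C8 make the allene. So C4-C2 forms and O5-C8 breaks in the same step. The step drawn here, read from left to right, is a propargyl Claisen-type [3,3]-sigmatropic rearrangement to an allene.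

What would the barrier be from the structures alone? The forecaster reasoned that the pyridine ring would lose part of its conjugation with the double bond as C4 turned tetrahedral. That loss should raise the barrier somewhat. It reasoned that the ring should also stabilise any incipient radical or anionic character on C4, and that this would partly offset the cost. The forecaster expected the ring nitrogen to act as a weak perturbation with little direct effect. The forecaster concluded that these substituent effects would roughly cancel, and that the concerted six-centre event would set the height of the barrier.

And what would the saddle point look like? The forecaster reasoned that C2 would have to bend from its linear shape toward the allene geometry as it bonded to C4. It pictured a ring held loosely, with a mildly dissociative character. From that picture the forecaster guessed one length for C4-C2 and one for O5-C8. The forecaster judged the transition state to be central, with neither bond fully formed or broken and the geometry between enol ether and allenyl aldehyde.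

We turn to the calculation now, and we take these questions in the same order. Energies are given in free energy (harmonic, 1 atm) at ωB97M-V/def2-TZVP//B3LYP-D3(BJ)/def2-SVP in the gas phase, unless something else is named, and a barrier is counted from the minimum at the reactant end of the path. The optimised saddle point carries a single imaginary frequency of 495i cm-1, and the path has a single stage.

How high does that saddle point stand above the reactant? With the saddle point and the minima on both sides kept as optimised at B3LYP-D3(BJ)/def2-SVP, the barrier in free energy (harmonic, 1 atm) above the minimum at the reactant end of the path in the gas phase comes to 27.3 kcal/mol at B3LYP-D3(BJ)/def2-SVP, 31.6 kcal/mol at M06-2X/6-311+G(d,p), 31.8 kcal/mol at M06-2X/6-31G(d), 32.2 kcal/mol at ωB97X-D/def2-TZVP and 31.5 kcal/mol at ωB97M-V/def2-TZVP. The blind forecast of 30.0 kcal/mol for the barrier in free energy (harmonic, 1 atm) above the minimum at the reactant end of the path at ωB97M-V/def2-TZVP//B3LYP-D3(BJ)/def2-SVP in the gas phase came out 1.5 kcal/mol too low, which counts as a hit.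

What lies at the other end of the climb? The step as a whole comes with a reaction energy in free energy (harmonic, 1 atm) between the minima at the two ends of the path at ωB97M-V/def2-TZVP//B3LYP-D3(BJ)/def2-SVP in the gas phase that comes to -20.4 kcal/mol.

Does a medium around the molecule move the barrier? Going from the gas phase to the SMD (solvation model based on density) continuum model of acetonitrile at B3LYP-D3(BJ)/def2-SVP, in electronic energy, moves the barrier, counted from the reactant at its lowest located minimum, by 0.5 kcal/mol, which counts as about the same. Going from the gas phase to the SMD (solvation model based on density) continuum model of toluene at B3LYP-D3(BJ)/def2-SVP, in electronic energy, moves the barrier, counted from the reactant at its lowest located minimum, by 0.0 kcal/mol, which counts as about the same.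

Let us go back to the ring on the board and take the breaking bond. We begin with O5-C8 measuring 1.42 Å at the reactant end of the path, and the optimised structure has O5-C8 measuring 1.83 Å at the transition state. The forecast of 1.95 Å for O5-C8 came out 0.12 Å too long, which counts as a hit.

Next on the board, the new bond shows C4-C2 measuring 2.22 Å. The forecast of 2.25 Å for C4-C2 came out 0.03 Å too long, which counts as a hit. The path finishes with C4-C2 measuring 1.52 Å at the product end of the path.

What does the motion at the saddle point look like? Of the stretching of the two forming and breaking bonds in the imaginary mode, O5-C8 makes up 63%.

Now we ask how far the bonds have come. The bond orders are of Wiberg's kind, in the IAO basis and the charges are IAO charges, at B3LYP-D3(BJ)/def2-SVP. At the saddle point we write down a C4-C2 bond order of 0.31 at the transition state and an O5-C8 bond order of 0.49. Around the rest of the ring we add a C1-O5 bond order of 1.39, a C8-C7 bond order of 1.37 and a C4-C1 bond order of 1.42. The old triple bond shows a C7-C2 bond order of 2.45.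

The two atoms of the breaking bond deserve a line of their own. The path opens with a charge of -0.31 e on O5 at the reactant end of the path and arrives at a charge of -0.39 e on O5 at the transition state. Beside these we write a charge of -0.05 e on C8 at the reactant end of the path and a charge of -0.12 e on C8 at the transition state.

That leaves the look of the transition state as a whole. C4-C2 has made 32% of its change in bond order, and O5-C8 has made 48% of its change in bond order. On average the two forming and breaking bonds stand at 40% of their change in bond order. The blind forecast that the transition state would be central does not hold: the saddle point is early.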